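Notes to self on the acyl azide step, `O=[C:5]([N:6]=[N+:2]=[N-:4])[CH2:3]Oc1ccccc1>>[N:4]#[N:2].O=[C:5]=[N:6][CH2:3]Oc1ccccc1`.

Bonds to keep track of, read straight off the labelled structures. C3-N6 forms. C3-C5 breaks. N6-N2 breaks. In the reactant `O=[C:5]([N:6]=[N+:2]=[N-:4])[CH2:3]Oc1ccccc1` the carbonyl carbon C5 carries three things: its oxygen, the methylene carbon C3 with the phenoxy group hanging on it, and N6, which is the inner end of the azide chain running N6, N2, N4. In the products, N2 and N4 leave as `[N:4]#[N:2]`, and C3 now sits on N6 in `O=[C:5]=[N:6][CH2:3]Oc1ccccc1`, where oxygen, C5 and N6 make up the isocyanate unit. So the methylene carbon moves from one neighbour to the next, from C5 over to N6, while N6 gives up its link to N2. The phenoxy group and the carbonyl oxygen stay attached where they were drawn.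

Questions to carry along the path. Where in the stretch of bond changes does the transition state lie? How long are the three bonds there? Do the departure of dinitrogen and the shift of the methylene carbon happen in one go, or one after the other? How high is the barrier?

Conventions, so I don't have to look them up again: what follows is electronic energy at B3LYP-D3(BJ)/def2-SVP in the gas phase wherever nothing else is named, with each barrier counted from the minimum at the reactant end of the path. Also, the bond orders are of Wiberg's kind, in the IAO basis.

Start at the top of the climb and look at all three bonds at once, in particular at how much of the link between N6 and the departing dinitrogen remains and whether C3 has any contact with N6 yet. 23% into the stretch of the path in which the bonds change, the electronic energy at B3LYP-D3(BJ)/def2-SVP in the gas phase stands at 35.7 kcal/mol above the minimum at the reactant end of the path; C3-N6 is 2.23 Å long (bond order 0.13), C3-C5 is 1.64 Å long (0.73), N6-N2 is 1.77 Å long (0.51). On the location question, the transition state comes at 23% of the stretch of the path in which the bonds change.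

That makes the path's own barrier a barrier in electronic energy above the minimum at the reactant end of the path at B3LYP-D3(BJ)/def2-SVP in the gas phase that comes to 35.7 kcal/mol. Single points on the same geometries yield a barrier in electronic energy above the minimum at the reactant end of the path at ωB97M-V/def2-TZVP//B3LYP-D3(BJ)/def2-SVP in the gas phase that comes to 29.2 kcal/mol.

Next thing to look at is the far side of the top, where the methylene carbon is in transit between its two partners. Check the distance from C3 to each of C5 and N6, and check where the dinitrogen has got to. 76% into the stretch of the path in which the bonds change, the electronic energy at B3LYP-D3(BJ)/def2-SVP in the gas phase stands at 13.4 kcal/mol below the minimum at the reactant end of the path; C3-N6 is 1.76 Å long (bond order 0.69), C3-C5 is 2.06 Å long (0.12), N6-N2 is 2.52 Å long (0.02).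

Now the sequence question, taken pair by pair against the nitrogen departure. For the old carbon-carbon bond, along the path N6-N2 changes before C3-C5. For the new carbon-nitrogen bond, along the path C3-N6 lags behind N6-N2.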